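A: Start with the ring as drawn, `C[N:6]1[C:9](O)=[CH:8][CH:4](C)[NH:3]1`. It has five members. N6 carries a methyl group and is bonded to C9, which bears the hydroxyl group and is doubly bonded to C8. C8 is joined to C4, a saturated carbon with a methyl group. N3, carrying one hydrogen, links C4 and N6.

B: And what comes out of it?

A: Two fragments, `C/[N:6]=[NH+:3]\[CH-:4]C` and `[OH+]=[C:9]=[CH-:8]`. C4-C8 breaks and N6-C9 breaks. The three-atom piece keeps N6, N3 and C4, drawn with a positive charge on N3 and a negative one on C4. The two-atom piece keeps C9 and C8 with the oxygen still attached.

B: What would one say from the drawings alone?

A: The forecaster reasoned that both fragments are charge-separated and costly in energy, so the transition state should look like the products. It expected a single saddle with no intermediate. On the sequence, the forecaster argued that positive character growing on C9 could pass to the hydroxyl oxygen. It mistakenly thought the lone pair on N6 could shift toward N3; in the drawings it is N3 that gives up its lone pair, while N6 keeps its own. The forecaster pictured C4 as a bare carbanion that would find support only once the nitrogen-nitrogen pi system was set up. The bond at C9 should therefore loosen before the bond at C4. For the height, the forecaster reasoned that cutting two sigma bonds with nothing to pay it back should cost a great deal, though it was wrong to count no payback, since each fragment gains a pi bond.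

B: Conventions, then, so we can walk the path.

A: For the energies, the level is B3LYP-D3(BJ)/def2-SVP in the gas phase and the energies are given in electronic energy, unless something else is named; a barrier is counted from the minimum at the reactant end of the path. For the bonds, bond orders are Wiberg bond orders in the IAO basis.

B: Where do the two ring bonds stand at the start of the stretch?

A: 1% into the stretch of the path in which the bonds change, the electronic energy at B3LYP-D3(BJ)/def2-SVP in the gas phase stands at 12.3 kcal/mol above the minimum at the reactant end of the path; C4-C8 is 1.63 Å long (bond order 0.96), N6-C9 is 1.48 Å long (0.98).

B: Now look at the same two distances at the top of the profile.

A: 72% into that stretch the energy stands at 86.1 kcal/mol; C4-C8 is 2.39 Å long (bond order 0.25), N6-C9 is 2.22 Å long (0.27).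

B: That point is the saddle?

A: Yes, the transition state lies at 72% of the stretch of the path in which the bonds change. On its position: the blind forecast that the transition state would be late holds: judged by how far the bond changes have come, the transition state is late.

B: Which of the two bonds has gone further there?

A: The bond orders say that at the transition state, C4-C8 and N6-C9 are about equally far along. Along the path, N6-C9 reaches half of its change at 54% of the stretch of the path in which the bonds change, and C4-C8 reaches half of its change at 55% of that stretch. On the sequence: the blind forecast that N6-C9 would change before C4-C8 along the path stays open: the calculation does not settle it.

B: Any pause on the way, a second stage?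

A: On the shape of the path: the forecast that the path would run in one stage holds: the path has a single stage.

B: How high is the climb?

A: The calculation gives an 86.1 kcal/mol barrier in electronic energy above the minimum at the reactant end of the path at B3LYP-D3(BJ)/def2-SVP in the gas phase. A single-point energy on the same geometries gives a 92.8 kcal/mol barrier in electronic energy above the minimum at the reactant end of the path at ωB97M-V/def2-TZVP//B3LYP-D3(BJ)/def2-SVP in the gas phase.

B: And the height named in advance?

A: On the barrier: the blind forecast of 62.0 kcal/mol for the barrier in electronic energy above the minimum at the reactant end of the path at B3LYP-D3(BJ)/def2-SVP in the gas phase came out 24.1 kcal/mol too low.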